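Start with the drawing, before any energy: `C=CC[N:5]=[N+:9]=[N-:4].C[C:1](C1CCC1)=[CH2:6]>>C=CC[N:5]1[N:9]=[N:4][C@@:1](C)(C2CCC2)[CH2:6]1`. On the left you have an azide whose N5 carries an allyl group, with N4 bare at the far tip. On the right sits an alkene. Its C1 carries a methyl group and a cyclobutyl ring, and C6 is a plain methylene end. Two bonds form, N5-C6 and N4-C1, and they close a ring of five atoms.

Now make the one change. Swap the allyl group for a cyanomethyl group and the azide becomes `N#CC[N:5]=[N+:9]=[N-:4]`, while the alkene stays `C=C(C)C1CCC1`. The change sits on N5, an atom that gains a bond.

What should that swap do? The forecaster reasoned that the difference would come through electronics. It thought the alkene's occupied orbital would interact mainly with the azide's empty orbital. It reasoned that a cyano group one carbon from the azide would pull on the electrons and lower that empty orbital. An allyl group was thought to leave the azide about as unreactive as a plain alkyl azide. The forecaster reasoned that the intervening methylene would insulate the effect. The forecaster expected the cyanomethyl member to have the lower barrier.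

Unless the sentence names something else, read every energy as electronic energy at ωB97M-V/def2-TZVP on geometries from B3LYP-D3(BJ)/def2-SVP in the gas phase and every barrier as measured from the separated molecules. The blind forecast that the cyanomethyl member would have the lower barrier holds: the barrier in electronic energy above the separated molecules at ωB97M-V/def2-TZVP//B3LYP-D3(BJ)/def2-SVP in the gas phase for the cyanomethyl member, 18.9 kcal/mol, is lower than that for the allyl member, 21.5 kcal/mol. As for the size of the gap, the blind forecast of 1.5 kcal/mol for the gap by which the cyanomethyl member would lie below the other, both barriers taken in electronic energy above the separated molecules at ωB97M-V/def2-TZVP//B3LYP-D3(BJ)/def2-SVP in the gas phase, came out 1.1 kcal/mol too small, which counts as a hit. Member against member, the barrier in electronic energy above the separated molecules at ωB97M-V/def2-TZVP//B3LYP-D3(BJ)/def2-SVP in the gas phase of the allyl member lies 2.6 kcal/mol above that of the cyanomethyl member.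

Now go to the transition states. Which bond do you ask about to begin with? The swapped group sits on N5. The bond to look at is N5-C6. N5-C6 at the transition state of the cyanomethyl member, 2.19 Å, is longer than that bond at the transition state of the allyl member, 2.15 Å.

And the other new bond, N4-C1? Compare it with N5-C6 inside each member. N5-C6 at the transition state of the cyanomethyl member, 2.19 Å, and N4-C1, 2.18 Å, are about the same. N5-C6 at the transition state of the allyl member, 2.15 Å, and N4-C1, 2.17 Å, are about the same.

How far have the bonds come? For this question, bond orders are Wiberg bond orders in the IAO basis, at B3LYP-D3(BJ)/def2-SVP. The two members are about the same in the N4-C1 distance, the mean share of their change in bond order that the two forming bonds have made and the synchronicity, all at the transition state. The transition state is early in both members.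

Where does the step end? The allyl azide gives `C=CCN1C[C@](C)(C2CCC2)N=N1`, and the cyanomethyl azide gives `C[C@@]1(C2CCC2)CN(CC#N)N=N1`. The reaction energy in electronic energy between the separate, relaxed molecules of the two sides at ωB97M-V/def2-TZVP//B3LYP-D3(BJ)/def2-SVP in the gas phase for the cyanomethyl member, -36.3 kcal/mol, is lower than that for the allyl member, -33.5 kcal/mol.

What do the barriers look like with the method used for the geometries? The barrier in electronic energy above the separated molecules at B3LYP-D3(BJ)/def2-SVP in the gas phase for the allyl member, 14.3 kcal/mol, is higher than that for the cyanomethyl member, 12.2 kcal/mol.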